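In `C[C:5]1=[C:1](Br)[CH2:7][S:8](=O)(=O)[CH2:3]1` a five-membered ring holds the sulfonyl sulfur S8 between two methylene carbons, C3 and C7. The ring double bond joins C1 and C5. C5 carries the methyl group and is bonded to C3, while C1 carries the bromine and is bonded to C7. Neither substituent sits on a carbon bonded to sulfur; each sits next to one of the methylene carbons. In this step C7-S8 and C3-S8 break and sulfur dioxide leaves. C7-C1 rises to a double bond, C5-C3 rises to a double bond, and C1-C5 drops to a single bond. The forecaster pictured a thermally allowed fragmentation in one concerted event. The forecaster reasoned that the methyl group and the bromine stood away from the breaking bonds, and that neither would give the transition state special help. It reasoned that two strong bonds would stretch in one event and that the barrier should resemble that of the same ring without either group. The forecaster reasoned that the loss of two carbon-sulfur bonds would be only partly repaid by two new carbon-carbon pi bonds, the conjugation of the diene and the extra pi bonding in sulfur dioxide. It expected an uphill step on the electronic surface, and it thought that a twisted diene would give up some conjugation.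

Barriers are counted from the reactant at its lowest located minimum; unless something else is named they are given in electronic energy, in the gas phase, at ωB97M-V/def2-TZVP//B3LYP-D3(BJ)/def2-SVP. For the extrusion itself the calculation finds a barrier of 35.8 kcal/mol in electronic energy above the reactant at its lowest located minimum at ωB97M-V/def2-TZVP//B3LYP-D3(BJ)/def2-SVP in the gas phase. The blind forecast of 37.0 kcal/mol for the barrier in electronic energy above the reactant at its lowest located minimum at ωB97M-V/def2-TZVP//B3LYP-D3(BJ)/def2-SVP in the gas phase lies 1.2 kcal/mol over the calculated value and counts as a hit. On the product side, with `C=C(C)C(=C)Br` and `O=S=O` as the two molecules, the computed result is a reaction energy in electronic energy between the separate, relaxed molecules of the two sides at ωB97M-V/def2-TZVP//B3LYP-D3(BJ)/def2-SVP in the gas phase that comes to 19.5 kcal/mol. As for the overall energy balance, the blind forecast of 17.0 kcal/mol for the reaction energy in electronic energy between the separate, relaxed molecules of the two sides at ωB97M-V/def2-TZVP//B3LYP-D3(BJ)/def2-SVP in the gas phase lies 2.5 kcal/mol under the calculated value.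

The same saddle point carries other numbers once other methods are applied to unchanged geometries. With the saddle point and the minima on both sides kept as optimised at B3LYP-D3(BJ)/def2-SVP, the barrier in electronic energy above the reactant at its lowest located minimum in the gas phase comes to 21.7 kcal/mol at B3LYP-D3(BJ)/def2-SVP, 27.4 kcal/mol at B3LYP-D3(BJ)/def2-TZVP, 35.1 kcal/mol at PBE0-D3(BJ)/def2-TZVP, 36.5 kcal/mol at ωB97X-D/def2-TZVP and 35.8 kcal/mol at ωB97M-V/def2-TZVP. With the functional kept, set against B3LYP-D3(BJ)/def2-SVP, B3LYP-D3(BJ)/def2-TZVP//B3LYP-D3(BJ)/def2-SVP raises the barrier, counted from the reactant at its lowest located minimum, by 5.7 kcal/mol, both in electronic energy in the gas phase. A change of functional comes next: set against B3LYP-D3(BJ)/def2-SVP, PBE0-D3(BJ)/def2-TZVP//B3LYP-D3(BJ)/def2-SVP raises the barrier, counted from the reactant at its lowest located minimum, by 13.3 kcal/mol, both in electronic energy in the gas phase. A further functional stands beside it: set against B3LYP-D3(BJ)/def2-SVP, ωB97X-D/def2-TZVP//B3LYP-D3(BJ)/def2-SVP raises the barrier, counted from the reactant at its lowest located minimum, by 14.7 kcal/mol, both in electronic energy in the gas phase.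

Continuum models of two solvents come last. For the first solvent, going from the gas phase to a conductor-like polarizable continuum model of acetonitrile at B3LYP-D3(BJ)/def2-SVP, in electronic energy, raises the barrier, counted from the reactant at its lowest located minimum, by 1.2 kcal/mol. A second model of that solvent enters here: going from the gas phase to the SMD (solvation model based on density) continuum model of acetonitrile at B3LYP-D3(BJ)/def2-SVP, in electronic energy, raises the barrier, counted from the reactant at its lowest located minimum, by 1.4 kcal/mol. The other solvent has the same two descriptions: going from the gas phase to a conductor-like polarizable continuum model of toluene at B3LYP-D3(BJ)/def2-SVP, in electronic energy, moves the barrier, counted from the reactant at its lowest located minimum, by 0.8 kcal/mol, which counts as about the same. With its second description, going from the gas phase to the SMD (solvation model based on density) continuum model of toluene at B3LYP-D3(BJ)/def2-SVP, in electronic energy, moves the barrier, counted from the reactant at its lowest located minimum, by 0.9 kcal/mol, which counts as about the same.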